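Question: for the rearrangement `Cl[C:5](=[CH2:6])[CH2:2][CH2:8][C:9](Cl)=[CH2:7]>>Cl[C:5]([CH2:6][CH2:7][C:9](Cl)=[CH2:8])=[CH2:2]`, how high is the barrier, and how does the number depend on the level at which it is evaluated?

Answer. One bond is made and one is broken. C6-C7 forms between the two terminal methylene carbons. C2-C8 breaks in the middle of the chain. The drawn structures show the rest of the change. C5-C2 rises to a double bond and C8-C9 rises to a double bond. C6-C5 drops to a single bond and C9-C7 drops to a single bond. Each of C5 and C9 keeps its chlorine throughout. The reactant `C=C(Cl)CCC(=C)Cl` and the product `C=C(Cl)CCC(=C)Cl` are the same molecule, with the roles of the carbon atoms exchanged. At the saddle point the reacting atoms form a ring of six atoms, in a boat shape.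

The saddle point and the minima on both sides were optimised at B3LYP-D3(BJ)/def2-SVP, and every other level is a single point on those structures. What energy separates the two sides? How high does the saddle point stand, and what does each other level make of it?

On conventions, what follows is electronic energy at B3LYP-D3(BJ)/def2-SVP in the gas phase wherever nothing else is named, with each barrier counted from the reactant at its lowest located minimum. For the balance of the two sides the calculation finds a 0.0 kcal/mol reaction energy in electronic energy between the separate, relaxed molecules of the two sides at B3LYP-D3(BJ)/def2-SVP in the gas phase. The climb to the boat saddle point comes out as a 40.1 kcal/mol barrier in electronic energy above the reactant at its lowest located minimum at B3LYP-D3(BJ)/def2-SVP in the gas phase.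

Now the same level with its dispersion term left out, which yields a 43.8 kcal/mol barrier in electronic energy above the reactant at its lowest located minimum at B3LYP/def2-SVP//B3LYP-D3(BJ)/def2-SVP in the gas phase. Set against the geometry's own level, at B3LYP-D3(BJ)/def2-SVP, in electronic energy, the D3(BJ) dispersion term lowers the barrier, counted from the reactant at its lowest located minimum, by 3.7 kcal/mol.

Next come the two levels that share a name and differ in basis set. The one with the Pople-type basis set has a 43.4 kcal/mol barrier in electronic energy above the reactant at its lowest located minimum at M06-2X/6-311+G(d,p)//B3LYP-D3(BJ)/def2-SVP in the gas phase. As a shift, in electronic energy in the gas phase, the change from B3LYP-D3(BJ)/def2-SVP to M06-2X/6-311+G(d,p)//B3LYP-D3(BJ)/def2-SVP raises the barrier, counted from the reactant at its lowest located minimum, by 3.2 kcal/mol. Its partner returns a 44.5 kcal/mol barrier in electronic energy above the reactant at its lowest located minimum at M06-2X/def2-TZVP//B3LYP-D3(BJ)/def2-SVP in the gas phase. Here, in electronic energy in the gas phase, the change from B3LYP-D3(BJ)/def2-SVP to M06-2X/def2-TZVP//B3LYP-D3(BJ)/def2-SVP raises the barrier, counted from the reactant at its lowest located minimum, by 4.3 kcal/mol.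

Two levels remain. For one of them, in electronic energy in the gas phase, the change from B3LYP-D3(BJ)/def2-SVP to PBE0-D3(BJ)/def2-TZVP//B3LYP-D3(BJ)/def2-SVP raises the barrier, counted from the reactant at its lowest located minimum, by 1.4 kcal/mol. For the other, in electronic energy in the gas phase, the change from B3LYP-D3(BJ)/def2-SVP to ωB97X-D/6-311+G(d,p)//B3LYP-D3(BJ)/def2-SVP raises the barrier, counted from the reactant at its lowest located minimum, by 5.5 kcal/mol.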